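`FC(F)(F)/[CH:8]=[CH:6]/[CH:7]=[CH2:2].CO/[CH:5]=[CH:1]/C#N>>CO[C@@H:5]1[C@H:8](C(F)(F)F)[CH:6]=[CH:7][CH2:2][C@H:1]1C#N` needs two new bonds, C2-C1 and C8-C5, which form between the two molecules, and nothing breaks outright. The first molecule is an open-chain diene, a run of four carbons in the order C8, C6, C7, C2, with double bonds between C8 and C6 and between C7 and C2. Its end carbon C8 carries a trifluoromethyl group, its other end C2 is a bare methylene, and the inner carbons C6 and C7 carry only hydrogen. The second molecule is a plain alkene with two substituents, one on each carbon: C5 carries a methoxy group and C1 carries a cyano group. Each end of the diene takes one carbon of the alkene. In the diene, C6-C8 drops to a single bond, C2-C7 drops to a single bond, and C7-C6 rises to a double bond. In the alkene, C1-C5 drops to a single bond. The transition state here is the exo one, with the cyano group as the reference group. The product has a new ring of six carbons, in which the methoxy carbon C5 is joined to the trifluoromethyl carbon C8, and the cyano carbon C1 to the methylene carbon C2.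

This reaction's class has a card (the numbers of one class's reactions, counted together), which rests on 36 reactions of our own computing; each is, as drawn, a Diels-Alder reaction; without exception they pair a 1-substituted open-chain diene with an (E)-1,2-disubstituted alkene; where a reaction has more than one path, the card counts the one that puts the dienophile's carbonyl, cyano or nitro group on its double bond exo (away from the diene's inner carbons) and places the carbon that bears it 1,3 to the diene's substituted carbon on the new ring; in all they have 12 to 16 non-hydrogen atoms. All energies here are electronic, at ωB97M-V/def2-TZVP//B3LYP-D3(BJ)/def2-SVP in the gas phase, and a barrier is measured from the separated molecules. The card's barriers have a median of 18.3 kcal/mol; eight of ten lie between 15.5 kcal/mol and 21.2 kcal/mol. As an estimate for a member left out, the median of the others has a mean absolute error of 1.9 kcal/mol; for 58% of the members it lies within two kcal/mol. Made without this reaction, the estimate is 18.2 kcal/mol. 21.9 kcal/mol is the barrier from this reaction's own calculation. Of the card's barriers eight in ten fill a range, and this one lies over its upper end. By 3.7 kcal/mol the estimate is too low: a miss larger than the card's mean error, 1.9 kcal/mol. Of the two forming bonds the card counts, in each reaction, the shorter and the longer; at the saddle point, the shorter forming bond (C2-C1 here): between 2.11 Å and 2.21 Å in eight of ten of the card's reactions, 2.16 Å by the card's estimate, 2.15 Å in the calculation; the longer forming bond (C8-C5 here): between 2.24 Å and 2.40 Å in eight of ten of the card's reactions, 2.33 Å by the card's estimate, 2.31 Å in the calculation.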